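Let us put on the board what the forecaster saw: `CC(C)[N@@H+:2](C[C@@H]1CCc2cc(O)c(O)cc21)[C@@:9](Oc1ccccc1)(OC(C)(C)C)[O-:4].c1[c:7](=[O:6])[nH:3]ccc1>>Oc1cc2c(CC[C@H]2C[N:2]([C@:9]([OH:4])(OC(C)(C)C)Oc2ccccc2)C(C)C)cc1O.c1[n:3][c:7]([OH:6])ccc1`. The forecaster thought of a shuttle at once. It pictured the pyridone lying across the adduct and working at both of its ends.

We can read the drawing ourselves. C9 carries O4, N2, a phenoxy oxygen and a tert-butoxy oxygen. N2 bears H2, a positive charge, an isopropyl group and a methylene group tied to a five-membered ring, and that ring is fused to a benzene ring with two hydroxyl groups. O4 bears the negative charge. The pyridone is a six-membered ring in which N3 bears H3 and the neighbouring C7 bears O6. On the product side N2 and O4 are neutral, O4 carries the former H3, O6 carries the former H2, and N3 carries no hydrogen. So O4-H3 and H2-O6 form, while N2-H2 and N3-H3 break.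

The forecaster argued that an alkoxide beside an ammonium centre in the gas phase was a strong base facing a strong acid. Neutralising those charges should release a great deal of energy, and that release should go with a low barrier. The forecaster judged the reactants to be organised for the step, so the free energy correction should change the barrier very little.

Both hydrogens should be only partly moved at the saddle point. The forecaster reasoned that the pyridone oxygen was a modest base until the ring nitrogen gave up its proton. The forecaster judged the alkoxide to be the stronger driving base, so H3 should be the hydrogen further moved, with N3-H3 clearly stretched. The N2-H2 bond should be stretched less.

Now we open the calculation. What happens here is a proton relay by way of 2-pyridone that turns a zwitterionic tetrahedral adduct into the neutral one. Both energies and geometries were taken from OrbMol v2, a neural network potential. Numbers mean gas-phase free energy (1 atm, 298 K, Grimme's treatment of low modes), counted from the path's first minimum; in that minimum the molecules lie together as one complex.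

How high is the saddle point? The computation yields a barrier of 4.3 kcal/mol, and the blind forecast of 3.0 kcal/mol for the barrier lay 1.3 kcal/mol too low. For the step as a whole we write down a reaction energy of 3.3 kcal/mol from one end of the path to the other, where the products remain together as one complex. At this level and from this start the step is uphill, so the forecaster's guess of a large release of energy did not hold. The start is one located arrangement of the partners, in one conformer, which need not be the lowest.

Let us draw the saddle point next, beginning with each hydrogen at its new partner. O4-H3 at the saddle point, 1.03 Å, is shorter than H2-O6, 1.28 Å. On the product side we find O4-H3 measuring 0.99 Å in the path's last minimum and an H2-O6 distance of 1.00 Å at the product end of the path.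

How far has each bond changed? The Wiberg bond orders are those of GFN2-xTB. At the saddle point the two new bonds have an O4-H3 bond order of 0.69 at the transition state and an H2-O6 bond order of 0.38. The two bonds that break have an N2-H2 bond order of 0.49 and an N3-H3 bond order of 0.16. The same structure also has a C9-O4 bond order of 1.06 and an O6-C7 bond order of 1.29.

That leaves the lengths of the two bonds that break, and we take the nitrogen of the adduct now. The reactant has N2-H2 measuring 1.04 Å in the path's first minimum, and the saddle point has N2-H2 of length 1.23 Å in the transition structure. The forecast of 1.18 Å for N2-H2 lay 0.05 Å too short.

Over on the pyridone, the reactant has an N3-H3 separation of 1.05 Å at the path's start, and the saddle point has N3-H3 at 1.58 Å at the saddle point. The guess of 1.28 Å for N3-H3 proved 0.30 Å too short. The potential aims to copy ωB97M-V/def2-TZVPD. A fit to DFT on related steps lowered the energy of the saddle point by three tenths of a kcal/mol.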